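To the forecaster, the structures suggested an internal redox ring closure in which nitrogen would add to the aldehyde carbon while the aldehyde hydrogen would shift as a hydride to the imine carbon. The forecaster pictured the alkene of the chain as a spectator that should only hold the two ends in a loop. The forecaster judged that closing the ring at nitrogen should be comfortable, but it reasoned that the hydrogen shift would have to run in a tight four-centre arrangement. Poor overlap at the migrating hydrogen was expected to make such an arrangement costly. The forecaster thought that the cyclic amide should be the more stable side, and it reasoned that the barrier would nevertheless stand above that of a simple nucleophilic addition. It reasoned further that the hydride would have to leave a carbon that should at the same moment be growing more electrophilic, and it expected this combination to keep the saddle point high. On geometry, the forecaster argued that nitrogen addition would precede and enable the hydride departure, so the new bond to nitrogen should be under way but long at the saddle point. The bond from the aldehyde carbon to its hydrogen was expected to be stretched. The forecaster assumed that both changes would be about equally advanced, and it concluded that the transition state should be central.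

The drawn structures fix the bookkeeping. The reactant is `[H]/[N:3]=[CH:9]/C=C\C[CH:8]=O`, an open chain with an imine group at one terminus and an aldehyde group at the other. The product is `O=[C:8]1CC=C[CH2:9][NH:3]1`, a six-membered ring. Between the two pictures C8-H8 breaks, C9-H8 forms and C8-N3 forms. The drawn double bond C9-N3 drops to a single bond. The reacting atoms C8, H8, C9 and N3 make up a ring of four atoms at the transition state.

The geometry comes next. The aldehyde hydrogen is described by a C8-H8 distance of 1.11 Å in the reactant as the data set optimised it. The saddle point shows lengths of 1.28 Å for C8-H8 and 1.63 Å for C9-H8 and 1.64 Å for C8-N3 at the transition state. On the two contacts of the hydrogen: C8-H8 at the transition state, 1.28 Å, is shorter than C9-H8, 1.63 Å. For reference, the calculation gives a C8-N3 distance of 1.36 Å in the product as the data set optimised it and a C9-H8 distance of 1.10 Å.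

Distances alone give no share of change, and a second measure is needed: the bond orders are of Wiberg's kind, in the IAO basis and the charges are IAO charges, at B3LYP-D3(BJ)/def2-SVP on the data set's geometries. On the two forming bonds: the bond order of C8-N3 at the transition state, 0.67, is larger than that of C9-H8, 0.24. The calculation also gives a bond order of 0.57 for C8-H8 at the transition state and a bond order of 1.22 for C9-N3. On how far each has come: C8-H8 has made 36% of its change in bond order, C9-H8 has made 26% of its change in bond order, and C8-N3 has made 54% of its change in bond order. As an overall figure, on average the three forming and breaking bonds stand at 39% of their change in bond order. The charge on the migrating hydrogen is 0.10 e on H8 in the reactant as the data set optimised it and 0.03 e on H8 at the transition state.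

The remaining question is how high the saddle point stands. Throughout, energies are given in electronic energy at ωB97X-D3/def2-TZVP in the gas phase, unless something else is named, and a barrier is counted from the reactant as the data set optimised it. Bond orders, charges and any energy named at B3LYP-D3(BJ)/def2-SVP are ours, on the geometries of the data set of Grambow, Pattanaik and Green; the energies at ωB97X-D3/def2-TZVP are that set's own; it checked that the motion of the imaginary mode fits the bonds that change, and it reports no path followed down from the saddle point. The data set lists this step in the opposite direction: the side told here as the reactant is the one that it lists as the product, and the barrier told here is counted from the data set's own energies of the saddle point and of that side. The calculation gives a 55.5 kcal/mol barrier in electronic energy at ωB97X-D3/def2-TZVP in the gas phase (above the reactant as the data set optimised it). The second level, on the same geometries, gives a 54.3 kcal/mol barrier in electronic energy at B3LYP-D3(BJ)/def2-SVP//ωB97X-D3/def2-TZVP in the gas phase (above the reactant as the data set optimised it). The balance between the two sides is a -35.9 kcal/mol reaction energy in electronic energy at ωB97X-D3/def2-TZVP in the gas phase (between the two sides as the data set optimised them). For the way back the calculation gives a reverse barrier in electronic energy at ωB97X-D3/def2-TZVP in the gas phase (above the product as the data set optimised it) that comes to 91.4 kcal/mol.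

The verdicts go item by item. On the height of the saddle point: the blind forecast of 48.0 kcal/mol for the barrier in electronic energy at ωB97X-D3/def2-TZVP in the gas phase (above the reactant as the data set optimised it) lies 7.5 kcal/mol under the calculated value. On the breaking bond to hydrogen: the blind forecast of 1.35 Å for C8-H8 at the transition state is 0.07 Å longer than the calculated value and counts as a hit. On the new bond to nitrogen: the forecast of 1.90 Å for C8-N3 is 0.26 Å longer than the calculated value. On the position of the saddle point: the blind forecast that the transition state would be central does not hold: this is an early transition state.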